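The forecaster's first thought on seeing the structures goes to the furan ring, and we write the step on the board to follow that thought: `C/[CH:1]=[CH:8]\[CH:9]=[O:4].C/[CH:6]=[CH:5]\c1ccco1>>C[C@@H:1]1[CH:8]=[CH:9][O:4][C@H:5](c2ccco2)[C@@H:6]1C`. The forecaster reasoned that the furan ring on C5 would act as a strong electron donor and make C5 the nucleophilic end of its double bond, which is a mistake, since a donor on C5 makes the far carbon, C6, the nucleophilic end.

The step drawn here, read from left to right, is a hetero-Diels-Alder reaction of a heterodiene with an alkene. Partner A is `C/[CH:1]=[CH:8]\[CH:9]=[O:4]`, which bears C1, O4, C8 and C9, and partner B is `C/[CH:6]=[CH:5]\c1ccco1`, which bears C5 and C6.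

Let us stay with the drawing for a moment, colleagues. C1 and C6 each carry a methyl group, and the furan ring is attached to C5. Two bonds form, C1-C6 and O4-C5, and they close a six-membered ring that holds C1, C8, C9, O4, C5 and C6. C8-C9 rises to a double bond, while C1-C8, C9-O4 and C6-C5 each drop to a single bond.

Now we go back to the forecaster and take the reasoning slowly. The forecaster mistook O4 for the electron-poor end of partner A, which in this enal is the β carbon, C1. It concluded that O4-C5 should therefore be the more advanced bond at the transition state. The two methyl groups on C1 and C6 should get in each other's way, and the forecaster reasoned that C1-C6 would form later and stay long. The forecaster pictured O4-C5 as the short contact and C1-C6 as the long one.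

Then comes the height of the climb. Partner A would have to reach a planar cis form. Partner B should be only moderately activated, and the two methyl groups should add to the cost. The forecaster judged the barrier from these demands and counted it from the complex of the two partners. The strong new carbon-oxygen bond and the energy released on ring closure should hold the transition state on the reactant side. The forecaster concluded that the transition state would be early.

Now we open the calculation and start at the saddle point itself. The calculation finds a single imaginary frequency of 456i cm-1 there, and the path has a single stage. The bond between the two methyl-bearing carbons shows C1-C6 measuring 1.90 Å at the transition state. The forecast of 2.60 Å for C1-C6 proved 0.70 Å too long. The bond to oxygen shows O4-C5 measuring 2.48 Å. The forecast of 2.00 Å for O4-C5 proved 0.48 Å too short. For scale, the path continues to C1-C6 measuring 1.55 Å at the product end of the path and O4-C5 measuring 1.43 Å.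

Let us look at the frontier orbitals of the two partners while the geometry is still on the board. The gap from the HOMO of partner B to the LUMO of partner A at B3LYP-D3(BJ)/def2-SVP, 3.8 eV, is smaller than the gap from the HOMO of partner A to the LUMO of partner B at B3LYP-D3(BJ)/def2-SVP, 6.1 eV.

Next we want the energy of this point, so we fix our terms. Unless something else is named, an energy here is an electronic energy at ωB97M-V/def2-TZVP on geometries from B3LYP-D3(BJ)/def2-SVP in the gas phase and a barrier is counted from the complex of the two partners. On what it costs to deform each partner, the electronic distortion energy of partner B at B3LYP-D3(BJ)/def2-SVP in the gas phase, 14.4 kcal/mol, is smaller than that of partner A, 25.1 kcal/mol. Against that cost we set an electronic interaction energy of -19.4 kcal/mol between the two distorted partners at the transition state at B3LYP-D3(BJ)/def2-SVP in the gas phase. A first figure for the climb is a barrier of 20.2 kcal/mol above the separated molecules, in electronic energy at B3LYP-D3(BJ)/def2-SVP in the gas phase. The figure we have been heading for all along is a barrier of 32.9 kcal/mol above the complex of the two partners, in electronic energy at ωB97M-V/def2-TZVP//B3LYP-D3(BJ)/def2-SVP in the gas phase. The blind forecast of 20.0 kcal/mol for the barrier in electronic energy above the complex of the two partners at ωB97M-V/def2-TZVP//B3LYP-D3(BJ)/def2-SVP in the gas phase proved 12.9 kcal/mol too low. For the step as a whole, the calculation arrives at a reaction energy that comes to -21.9 kcal/mol between the minima at the two ends of the path, in electronic energy at ωB97M-V/def2-TZVP//B3LYP-D3(BJ)/def2-SVP in the gas phase.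

One question remains on the board, and we need a term for it. By bond order is meant the Wiberg bond order in the IAO basis, by charge the IAO charge, at B3LYP-D3(BJ)/def2-SVP. How far have the bonds come? The two new bonds stand at C1-C6 with a bond order of 0.57 at the transition state and O4-C5 with a bond order of 0.18. Within partner A we find C8-C9 with a bond order of 1.36, C1-C8 with a bond order of 1.28 and C9-O4 with a bond order of 1.55. Within partner B we find C6-C5 with a bond order of 1.31. Put as progress, C1-C6 has made 58% of its change in bond order, and O4-C5 has made 19% of its change in bond order. The two forming bonds have made 38% of their change in bond order on average. The blind forecast that the transition state would be early holds: the transition state is early.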